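The question is how high the barrier of the step `CC(C)(C)O[C@@](Oc1ccccc1)([N@H+:10]1[C@H](Cc2ccc(N)cc2)CC[C@@H]1[C@H](O)c1ccccc1)[O-:9].c1cc[nH:4][c:5](=[O:2])c1>>c1ccc([C@@H](O)[C@H]2CC[C@@H](Cc3ccc(cc3)N)[N:10]2[C@](Oc2ccccc2)(OC(C)(C)C)[OH:9])cc1.c1c[n:4][c:5](cc1)[OH:2]` stands, and how long O9-H4 and N10-H10 are at its transition state.

The forecaster could see the structures, the bonds that change, the level and the medium, and it could see no number of the calculation. In the substrate, N10 carries H10 and a positive formal charge, and O9 carries a negative formal charge. Both atoms sit on one carbon, which also bears a tert-butoxy group and a phenoxy group. In the pyridone, N4 carries H4 and C5 carries O2. As drawn, O9-H4 and H10-O2 form, while N10-H10 and N4-H4 break. O2-C5 turns into a single bond. The step is a proton relay through 2-pyridone that turns a zwitterionic tetrahedral adduct into the neutral form.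

The forecaster reasoned that the pyridone would act as a shuttle with two functions. It expected the two proton paths and their heavy atoms to close a roomy ring around the tetrahedral carbon. The forecaster argued that nothing much would stabilise the separated charges of the substrate in the gas phase. It reasoned that the two further oxygens on the carbon next to N10 should make the ammonium proton unusually acidic. The alkoxide at O9 should be a very strong base, and H4 should move readily. The forecaster expected a barrier made up mainly of the cost of pressing the partners closer and slightly reorganising the ring. It expected one concerted but asynchronous transfer, and it thought the pull of the alkoxide should send H4 in front. O9-H4 should be only moderately stretched beyond a normal hydroxyl bond. N10-H10 should be stretched well past its normal length and should stop short of full release.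

Now the calculation. The origin of both energies and geometries is OrbMol v2, which is a neural network potential. Barriers start from the minimum at the start of the path, in gas-phase electronic energy; in that minimum the molecules lie together as one complex. This step shows a reaction energy that comes to 2.5 kcal/mol between the path's two minima, where the products remain together as one complex. Its transition state gives a barrier of 7.3 kcal/mol. The blind forecast of 3.0 kcal/mol for the barrier ended up 4.3 kcal/mol too low. The barrier counts from one conformer and arrangement of the partners, and a lower one may exist.

The pyridone comes next. Its ring nitrogen shows N4-H4 at 1.05 Å at the path's start and N4-H4 measuring 1.59 Å at the saddle. Its oxygen shows an H10-O2 length of 0.99 Å at the product end and H10-O2 measuring 1.26 Å in the transition structure. GFN2-xTB gave the Wiberg bond orders. The pyridone's bonds carry N4-H4 with a bond order of 0.15 at the saddle point, H10-O2 with a bond order of 0.40 and O2-C5 with a bond order of 1.25.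

The substrate's oxygen has O9-H4 with a bond order of 0.70. The optimised structures give O9-H4 of length 1.00 Å at the path's product end and O9-H4 measuring 1.03 Å at the saddle point. The forecast of 1.12 Å for O9-H4 came out 0.09 Å too long.

The substrate's ring nitrogen has N10-H10 with a bond order of 0.48. Its proton sits with N10-H10 measuring 1.04 Å at the reactant end and N10-H10 measuring 1.25 Å in the transition structure. The guess of 1.18 Å for N10-H10 came out 0.07 Å too short. The potential aims to copy ωB97M-V/def2-TZVPD. To agree with DFT on like steps, the energy of the saddle point was lowered by three tenths of a kcal/mol. Zero-point energy is missing from the electronic energies, and a hydrogen moves in this step. The drawing leaves out a hydrogen bond from a hydroxyl hydrogen of the substrate to O2, present at the start and at the transition state.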